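A: Take the structures as drawn: `O[C@@H](C[N:3]1CCNCC1)[C@H](c1ccccc1)n1ccc2ccccc21.C[CH2:1][Br:8]>>C[CH2:1][N+:3]1(C[C@H](O)[C@H](c2ccccc2)n2ccc3ccccc32)CCNCC1.[Br-:8]`. N3 is a ring nitrogen bonded to three carbons, two in the ring and one a side-chain methylene, and the next carbon of that chain bears the hydroxyl group. The numbers come from OrbMol v2, a neural network potential.

B: And the other partner?

A: C1 carries a methyl group, two hydrogens and Br8. Across the arrow, N3-C1 forms and C1-Br8 breaks. The product side shows a formal positive charge on N3 and a bromide anion.

B: What do you call that?

A: As drawn, the step is a substitution of halide by a tertiary amine.

B: Two questions, then. How high is the saddle point between these two sides? And is that one number, or does it change with the kind of energy quoted?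

A: Fix the convention for this step: the zero is the separated molecules, the scale gas-phase electronic energy, save where noted. This step has a 23.6 kcal/mol barrier, in electronic energy. Only one starting conformer was followed.

B: That is the bare figure. Which kind of energy comes next?

A: Free energy, with low modes treated after Grimme.

B: What does that treatment do?

A: Each vibration's entropy is placed between that of a harmonic oscillator and that of a free rotor, closer to the rotor the softer the vibration, while zero-point energy and enthalpy stay harmonic.

B: And the saddle point in those terms?

A: The same saddle point has a 37.9 kcal/mol barrier, in free energy (Grimme, 1 atm). Going from electronic energy to free energy (Grimme, 1 atm) raises the barrier by 14.3 kcal/mol.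

B: Does the standard state change the number?

A: Quoted for the other standard state, the step has a 36.0 kcal/mol barrier, in free energy (Grimme, 1 M). Going from electronic energy to free energy (Grimme, 1 M) raises the barrier by 12.4 kcal/mol. The potential mimics ωB97M-V/def2-TZVPD.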